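A: Start with the reactant as drawn, `C=[C:1]=[N:3][NH:9][CH2:5][CH:6](C)C`. C1 is the central carbon of a cumulated unit: a terminal methylene group on one side, N3 on the other. N3 is bonded to N9, which bears a hydrogen and the methylene carbon C5. C5 is bonded to C6, a carbon with one hydrogen and two methyl groups.

B: And the product?

A: `C=[C:1](/[N:3]=[NH+:9]\[CH2-:5])[CH:6](C)C`. The isopropyl carbon C6 now sits on C1. So C6-C1 forms and C6-C5 breaks. C5 stays on N9 as a terminal methylene carbon drawn with a negative formal charge, and N9 is drawn with a positive one.

B: What about the nitrogen side of C1?

A: N3-C1 drops to a single bond in the drawing, and the double bond now stands between N3 and N9. The terminal methylene group on C1 keeps its double bond.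

B: An alkyl group leaves one carbon and arrives at another, four atoms along the chain. How high is the saddle point for that, and what is the convention for the energies?

A: Here energies are given in electronic energy at B3LYP-D3(BJ)/def2-SVP in the gas phase, unless something else is named, and a barrier is counted from the minimum at the reactant end of the path. For this migration the optimised structures yield a 62.3 kcal/mol barrier in electronic energy above the minimum at the reactant end of the path at B3LYP-D3(BJ)/def2-SVP in the gas phase.

B: And the product side, with its two formal charges?

A: The calculation finds a 13.8 kcal/mol reaction energy in electronic energy between the minima at the two ends of the path at B3LYP-D3(BJ)/def2-SVP in the gas phase.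

B: How does the number look with the dispersion term left out?

A: The single points then show a 65.1 kcal/mol barrier in electronic energy above the minimum at the reactant end of the path at B3LYP/def2-SVP//B3LYP-D3(BJ)/def2-SVP in the gas phase. Said as a shift, at B3LYP-D3(BJ)/def2-SVP, in electronic energy, the D3(BJ) dispersion term lowers the barrier, counted from the minimum at the reactant end of the path, by 2.8 kcal/mol.

B: Next the two levels with the other basis set. What do they give for the same climb?

A: One of them comes out with a 65.7 kcal/mol barrier in electronic energy above the minimum at the reactant end of the path at M06-2X/def2-TZVP//B3LYP-D3(BJ)/def2-SVP in the gas phase. As a shift, set against B3LYP-D3(BJ)/def2-SVP, M06-2X/def2-TZVP//B3LYP-D3(BJ)/def2-SVP raises the barrier, counted from the minimum at the reactant end of the path, by 3.4 kcal/mol, both in electronic energy in the gas phase.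

B: And its reaction energy?

A: There the result is a 16.4 kcal/mol reaction energy in electronic energy between the minima at the two ends of the path at M06-2X/def2-TZVP//B3LYP-D3(BJ)/def2-SVP in the gas phase.

B: Then the remaining level.

A: Its single points return a 65.3 kcal/mol barrier in electronic energy above the minimum at the reactant end of the path at ωB97M-V/def2-TZVP//B3LYP-D3(BJ)/def2-SVP in the gas phase, with a 16.2 kcal/mol reaction energy in electronic energy between the minima at the two ends of the path at ωB97M-V/def2-TZVP//B3LYP-D3(BJ)/def2-SVP in the gas phase. For the shift, set against B3LYP-D3(BJ)/def2-SVP, ωB97M-V/def2-TZVP//B3LYP-D3(BJ)/def2-SVP raises the barrier, counted from the minimum at the reactant end of the path, by 3.1 kcal/mol, both in electronic energy in the gas phase.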